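How much does the barrier of `C1O[C@H]1[CH2:3][OH:5]>>[H][H].C1O[C@H]1[CH:3]=[O:5]` depend on the level of theory?

Let us begin with the bonds, since every number here belongs to them. H5-H3 forms. C3-H3 breaks, and O5-H5 breaks in the same step. O5-C3 rises to a double bond. Read the drawing with those four changes in mind. C3 starts as a carbon carrying H3 and the oxygen O5, and O5 carries H5. Both of these hydrogens leave as one hydrogen molecule, and C3 and O5 stay behind, joined by a double bond. The three-membered ring, made of two carbons and an oxygen, is drawn the same on both sides of the arrow.

At the saddle point, the reacting atoms C3, H3, H5 and O5 form a ring of four atoms. That saddle point and the minima on both sides were optimised at B3LYP-D3(BJ)/def2-SVP. Every other level you will meet here is a single point on those geometries.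

So your question splits in three. Which way does each of the other levels shift the barrier, and by how much? How high is the barrier at each level? And what is the reaction energy at each?

We need a convention before any number: unless something else is named, an energy here is an electronic energy at B3LYP-D3(BJ)/def2-SVP in the gas phase, and a barrier is counted from the minimum at the reactant end of the path.

Take the shifts now, starting with the level that shares the basis set of the geometry's own level. Set against B3LYP-D3(BJ)/def2-SVP, B3LYP/def2-SVP//B3LYP-D3(BJ)/def2-SVP moves the barrier, counted from the minimum at the reactant end of the path, by 0.3 kcal/mol, which counts as about the same, both in electronic energy in the gas phase. The two remaining levels share a basis set with each other, so we can take them one functional after another. Set against B3LYP-D3(BJ)/def2-SVP, M06-2X/def2-TZVP//B3LYP-D3(BJ)/def2-SVP raises the barrier, counted from the minimum at the reactant end of the path, by 3.2 kcal/mol, both in electronic energy in the gas phase. Then comes the other one: set against B3LYP-D3(BJ)/def2-SVP, ωB97M-V/def2-TZVP//B3LYP-D3(BJ)/def2-SVP raises the barrier, counted from the minimum at the reactant end of the path, by 1.8 kcal/mol, both in electronic energy in the gas phase.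

With the shifts in hand, we can turn to the barriers themselves, in the same order, beginning from the geometry's own level. For this step the calculation finds a 92.3 kcal/mol barrier in electronic energy above the minimum at the reactant end of the path at B3LYP-D3(BJ)/def2-SVP in the gas phase. Next comes a 92.6 kcal/mol barrier in electronic energy above the minimum at the reactant end of the path at B3LYP/def2-SVP//B3LYP-D3(BJ)/def2-SVP in the gas phase. The third entry is a 95.5 kcal/mol barrier in electronic energy above the minimum at the reactant end of the path at M06-2X/def2-TZVP//B3LYP-D3(BJ)/def2-SVP in the gas phase. The fourth is a 94.1 kcal/mol barrier in electronic energy above the minimum at the reactant end of the path at ωB97M-V/def2-TZVP//B3LYP-D3(BJ)/def2-SVP in the gas phase.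

That leaves your step's two ends, the alcohol on one side and the hydrogen molecule with its partner on the other. Here the step has a reaction energy of 26.2 kcal/mol in electronic energy between the minima at the two ends of the path at B3LYP-D3(BJ)/def2-SVP in the gas phase. Beside it stands a reaction energy of 25.7 kcal/mol in electronic energy between the minima at the two ends of the path at B3LYP/def2-SVP//B3LYP-D3(BJ)/def2-SVP in the gas phase. Then comes a reaction energy of 29.3 kcal/mol in electronic energy between the minima at the two ends of the path at M06-2X/def2-TZVP//B3LYP-D3(BJ)/def2-SVP in the gas phase. The fourth entry is a reaction energy of 28.3 kcal/mol in electronic energy between the minima at the two ends of the path at ωB97M-V/def2-TZVP//B3LYP-D3(BJ)/def2-SVP in the gas phase.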